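`COC(=O)[c:7]1oc(=O)[cH:1][cH:9][cH:6]1.OC[C:4]#[CH:2]`

Take C1-C4 and C7-C2, the two bonds that have to be made in `COC(=O)[c:7]1oc(=O)[cH:1][cH:9][cH:6]1.OC[C:4]#[CH:2]>>COC(=O)[C@@:7]12OC(=O)[C@@H:1]([CH:9]=[CH:6]1)[C:4](CO)=[CH:2]2`. The step drawn here, read from left to right, is a Diels-Alder reaction of a 2-pyrone with an alkyne.

Which bonds have to be broken? None outright, as you can check by walking round the drawn structures. What you find instead are changes of bond order. Read the pyrone with its double bonds at C1-C9 and C6-C7. C1-C9 drops to a single bond. C6-C7 drops to a single bond as well. C9-C6 rises to a double bond. C4-C2, the triple bond of the alkyne, drops to a double bond.

Now the molecules. The one on the left is a six-membered ring of five carbons and one oxygen, with a carbonyl group on a carbon beside that oxygen. The other is a chain of three carbons: a triple bond at one end and a hydroxymethyl group at the other.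

What sits on the reacting atoms? C7 bears a methyl ester group and is bonded to the ring oxygen as well, and it carries no hydrogen. And C1, at the other end of the stretch of four ring carbons? It carries one hydrogen, and its neighbour in the ring is the carbon of the ring carbonyl group. Between them, C6 and C9 each carry one hydrogen; C6 is bonded to C7, and C9 to C1. On the alkyne, C4 bears the hydroxymethyl group and C2 bears one hydrogen.

Which end goes where? As drawn, C2, the end of the triple bond with the hydrogen, is joined to C7, the carbon with the ester group. C4, the end with the hydroxymethyl group, is joined to C1, the carbon beside the ring carbonyl group.

What does the product look like? C7 and C1 are now bridgeheads, linked by three bridges of two atoms each: the ring oxygen with the carbonyl carbon, C6 with C9, and C2 with C4. C7 now has four neighbours: the ester carbon, the ring oxygen, C6 and C2. C1 keeps its hydrogen. The ester group, the ring carbonyl group and the hydroxymethyl group stand in the product as they stood in the reactants.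

At B3LYP-D3(BJ)/def2-SVP in the gas phase: electronic energies, counted from the complex of the two partners; a bond's progress is the share made of its change in Wiberg bond order between the path's two ends. The step has a barrier of 25.4 kcal/mol and a reaction energy of -28.3 kcal/mol. The saddle point has C1-C4 at 2.25 Å (bond order 0.31) and C7-C2 at 2.18 Å (bond order 0.35). On the mean the two forming bonds have come 34% of their way at the saddle point; the 234 steps of its class computed alike show a median of 33%, eight of ten between 31% and 35%: this step lies at the upper edge of that span, within a point of its end. Up to a reaction energy of -32.0 kcal/mol, their median, these steps make up the more downhill half, with saddle points at a median of 32%; the other half at 34%: in this class the bonds have come less far at the saddle points of the more downhill steps; this step is of the less downhill half. Three classes, computed alike and ordered by their median reaction energies, each with that median and, behind it, the median of how far the bonds have come at its saddle points: a 1,3-dipolar cycloaddition of a nitrile imine to a nitrile, 51 steps: -78.8 kcal/mol, 17%; this step's class, 234 steps: -32.0 kcal/mol, 33%; a loss of carbon monoxide from a pyrrole-2,3-dione to an imidoylketene, 193 steps: +37.8 kcal/mol, 74%. Within 2 points of the median of this step's class: there lie eight of ten or more of its steps, and so much a next step of the class has to allow for; less far the more downhill that next step is. At the more reliable ωB97M-V/def2-TZVP the median reaction energy for the loss of carbon monoxide from a pyrrole-2,3-dione to an imidoylketene would be about +29 kcal/mol in place of +37.8 kcal/mol.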